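`C[CH3:5].[H]/N=[C:1](/C)[O:4]O`

Ring of the reacting atoms at the saddle point: four atoms, C1, C5, H5 and O4. The reaction as drawn: `C[CH3:5].[H]/N=[C:1](/C)[O:4]O>>[H]/N=[C:1](/C)[CH2:5]C.O[OH:4]`. The bonds that change in this step: a carbon-carbon bond forms, a hydrogen-oxygen bond forms, a carbon-hydrogen bond breaks and a carbon-oxygen bond breaks; the members of its class, steps that start from two molecules, drawn from a public data set and recomputed here, share this pattern. Membership goes by the changing bonds and by which of them share an atom, not by what else the molecules bear; the largest member has 10 non-hydrogen atoms.

One molecule is ethane. C5 is one of its two carbons, and it bears H5, two further hydrogens and the other carbon, a methyl group. In the second molecule, C1 carries a methyl group, a double bond to a nitrogen that bears one hydrogen, and O4. The group on C1 is a hydroperoxy group: O4 is bonded to C1 and to a second oxygen, and that oxygen bears a hydrogen. C1-O4 breaks in this molecule, and C5-H5 breaks in ethane. C1-C5 forms between the two carbons, and O4-H5 forms between that oxygen and the hydrogen from ethane. The new bond C1-C5 gives an imine with an ethyl group on C1, with C5 as the methylene carbon of that group. The new bond O4-H5 gives hydrogen peroxide, with O4 bearing the former H5 and the second oxygen.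

B3LYP-D3(BJ)/def2-SVP, gas phase, for energies, geometries and harmonic frequencies alike; in this class two molecules meet at the saddle point, and both barriers count from the separated molecules. The zero-point energy is the vibrational energy left at absolute zero; the saddle point's share less the starting point's is added to the electronic barrier. This step's barrier: 76.0 kcal/mol in electronic energy, 72.7 kcal/mol with zero-point energy; the correction is -3.3 kcal/mol. 71 steps of the class are counted: their median correction is -3.0 kcal/mol, and four of five run from -4.0 kcal/mol to -2.1 kcal/mol; this step's correction lies inside that range. An estimate for a further step of the class: its electronic barrier with 3.0 kcal/mol taken off, give or take 1.0 kcal/mol; at least four counted steps in five bear that out. Here: 76.0 kcal/mol less 3.0 kcal/mol leaves 73.0 kcal/mol, against 72.7 kcal/mol computed: 0.3 kcal/mol apart, inside the margin.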